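Read from the left of `CC(=O)[N-:5][N+:7](C)=[CH2:3].c1cc([C:9]#[CH:4])co1>>CC(=O)[N:5]1[N:7](C)[CH2:3][CH:4]=[C:9]1c1ccoc1`, the reacting atoms carry these groups: an acetyl group on N5, a methyl group on N7, two hydrogens on C3, one hydrogen on C4 and a furan ring on C9. The step drawn here, read from left to right, is a 1,3-dipolar cycloaddition of an azomethine imine to an alkyne. The azomethine imine `[CH2:3]=[N+:7](C)[N-:5]C(C)=O` is an open chain in which N5 bears the formal negative charge and is singly bonded to N7, which bears the formal positive charge and is double bonded to the methylene end C3. Its partner `[CH:4]#[C:9]c1ccoc1` is a terminal alkyne: C4 and C9 are joined by a triple bond, and C9 is attached to a furan carbon that is one atom removed from the ring oxygen. The product `CC(=O)[N:5]1[C:9](c2ccoc2)=[CH:4][CH2:3][N:7]1C` is one molecule with a five-membered ring that holds two neighbouring nitrogen atoms. Two bonds are new on that side: C3-C4 joins the methylene end to the alkyne carbon bearing hydrogen, and N5-C9 joins the nitrogen bearing the acetyl group to the alkyne carbon bearing the furan ring. C3-N7 drops to a single bond, and C4-C9 is drawn as a double bond in the product. Neither nitrogen carries a formal charge on the product side, and no connection between two atoms is gone. The geometries come from B3LYP-D3(BJ)/def2-SVP and stay the same at both levels; the energies are electronic, in the gas phase; by reaction energy is meant the difference between the separate, relaxed molecules of the two sides. For this step the calculation gives a reaction energy of -62.1 kcal/mol at B3LYP-D3(BJ)/def2-SVP and of -61.4 kcal/mol at ωB97M-V/def2-TZVP, a shift of +0.7 kcal/mol. Over 448 counted steps of this class, the same change of level shifts the reaction energy by +1.9 kcal/mol in the median, by +0.8 kcal/mol to +3.0 kcal/mol in eight of ten; this step is among those counted and lies under that span. With a further step of this class in hand, add 1.9 kcal/mol to the value at B3LYP-D3(BJ)/def2-SVP, and the result estimates that step's reaction energy at ωB97M-V/def2-TZVP; 1.1 kcal/mol is the margin, that span's farthest reach from its median; the margin tells how well the one level can stand in for the other in this class, not how accurate either is; 1.1 kcal/mol of margin on a median of 1.9 kcal/mol is more than half: what carries to a further step is the direction of the shift more than its size. For this step the rule yields -62.1 kcal/mol plus 1.9 kcal/mol, that is -60.2 kcal/mol, against -61.4 kcal/mol at ωB97M-V/def2-TZVP; the two values lie 1.2 kcal/mol apart, outside the margin; without the median shift the two values lie 0.7 kcal/mol apart: on this step the rule widens the gap.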